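`COC(=O)[C:7](/[CH:5]=[N:9]/Cc1ccccc1)=[N+:3]=[N-:4]`

What has to happen at N9-N4, C5-C7 and N9-C5 in `COC(=O)[C:7](/[CH:5]=[N:9]/Cc1ccccc1)=[N+:3]=[N-:4]>>COC(=O)[c:7]1[cH:5][n:9](Cc2ccccc2)[n:4][n:3]1`?

As drawn, from left to right, this step is a ring closure of an alpha-diazoimine to a 1,2,3-triazole.

Which bonds does the drawing change? N9-N4 is the one new bond, and no bond is drawn as broken. C5-C7 rises to a double bond and N9-C5 and C7-N3 drop to single bonds, as the product is drawn with its ring bonds localised.

What does the reactant carry at these atoms? N4, N3, C7, C5 and N9 form an open chain, with N4 and N9 at its two ends. C7 carries the methyl ester group and is doubly bonded to N3, which bears the formal positive charge. N3 is doubly bonded to the terminal N4, which bears the formal negative charge. C5 carries one hydrogen and is doubly bonded to N9, and N9 carries the benzyl group.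

What is new in the product? The new bond joins the two ends of that chain into a five-membered ring of three nitrogens and two carbons, and the formal charges of the diazo unit are gone. N9 now bears the benzyl group, C5 and N4, and N4 lies in the ring between N9 and N3.

Electronic energies in the gas phase, barriers from the reactant at its lowest located minimum; both levels on geometries from B3LYP-D3(BJ)/def2-SVP.

At B3LYP/def2-SVP this step's barrier is 8.7 kcal/mol, at B3LYP-D3(BJ)/def2-SVP 7.3 kcal/mol: a move by -1.4 kcal/mol. That move has a median of -0.6 kcal/mol in its class (80 steps computed alike) and runs from -1.1 kcal/mol to +0.1 kcal/mol in eight of ten: this step lies under the lower end of that span. The class moves by -0.6 kcal/mol in the median, by less than its allowance; on a single step the median may help or not; for a next step computed alike expect the barrier at B3LYP-D3(BJ)/def2-SVP within 0.7 kcal/mol of its barrier at B3LYP/def2-SVP plus the class's median: eight of ten or more of the counted steps lay inside. If nothing is added, this step's barrier at B3LYP/def2-SVP is 1.4 kcal/mol off the one at B3LYP-D3(BJ)/def2-SVP; once the median is added the distance is 0.8 kcal/mol (the sum: 8.1 kcal/mol): outside the allowance. This step is one of the 80 steps counted.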